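In `Oc1ccc(NC(=O)c2c[n:9]cc3nnc(n23)-c2ccc(cc2)O)cc1.Fc1ccc([CH2:4][Br:1])cc1>>c1c([CH2:4][n+:9]2cc(n3c(c2)nnc3-c2ccc(O)cc2)C(=O)Nc2ccc(cc2)O)ccc(F)c1.[Br-:1]` the reacting carbon C4 is a methylene group that carries the bromine Br1 and a fluorophenyl ring, with the fluorine para to that methylene. The reacting nitrogen N9 is a ring atom of the fused bicyclic heteroarene, with a ring carbon bearing only hydrogen on each side; the neighbour of one of these carbons bears the amide group. N9-C4 forms and C4-Br1 breaks, and in the product N9 carries a formal positive charge and the bromine is a bromide anion. The change drawn is a displacement of halide from an alkyl halide by a pyridine-type nitrogen. How high is the barrier of this step? Does one number describe it, or do the kind of energy and the zero of the count each give another? In what follows, counting starts at the isolated molecules, with gas-phase electronic energy, unless said otherwise. The neural network potential OrbMol v2 produced energies and structures. The calculation gives the step a 27.3 kcal/mol barrier, in electronic energy, above the separate molecules. Next comes the kind of energy. In the treatment of low modes after Grimme, the entropy of each vibration lies between that of a harmonic oscillator and that of a free rotor, closer to the rotor the softer the vibration, while zero-point energy and enthalpy stay harmonic. With that treatment in place, on the scale of free energy (1 atm, 298 K, Grimme's treatment of low modes), the barrier counted from the isolated molecules is 14.5 kcal/mol higher than in electronic energy. The saddle point then carries a 41.8 kcal/mol barrier, in free energy, above the isolated molecules. What remains is the zero: for two partners, are the isolated molecules the reference, or the minimum that they form in contact? From the partners' complex the electronic barrier is 11.6 kcal/mol higher than from the isolated molecules. The same saddle point carries a 38.9 kcal/mol barrier, in electronic energy, above the complex of the two partners. Its free-energy counterpart is a 38.9 kcal/mol barrier, in free energy, above the two partners' complex. One initial conformer underlies the barrier. The potential imitates ωB97M-V in def2-TZVPD.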